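The question: what is the barrier of the step `COC(=O)[CH:3]=[N+:6]=[N-:7].Fc1cccc(C[C:1]#[CH:9])c1>>COC(=O)[C@H:3]1[N:6]=[N:7][C:1](Cc2cccc(F)c2)=[CH:9]1`, and which numbers can stand for it?

C3 bears a hydrogen and the methyl ester group and is bonded to N6, and N7 ends the diazo chain. C1 bears a methylene group that links it to the fluorinated ring, and C9 bears a hydrogen. C3-C9 and N7-C1 form. C3-N6 drops to a single bond. C9-C1 is drawn as a triple bond on the left and as a double bond on the right. The product holds a ring of five atoms.

As drawn, from left to right, this step is a 1,3-dipolar cycloaddition of a diazo compound to an alkyne.

The forecaster expected a fairly slow addition to an unactivated alkyne. It reasoned that the benzyl group would neither strongly activate nor deactivate the triple bond. The forecaster reasoned that trading a carbon-carbon pi bond and the cumulated diazo bonding for two new sigma bonds would be strongly downhill. It thought the saturated carbon kept in the ring would hold that gain back somewhat.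

Now the energies. What follows is electronic energy at ωB97M-V/def2-TZVP on geometries from B3LYP-D3(BJ)/def2-SVP in the gas phase, with each barrier counted from the complex of the two partners, wherever nothing else is named. The calculation gives a barrier that comes to 23.7 kcal/mol in electronic energy above the complex of the two partners at ωB97M-V/def2-TZVP//B3LYP-D3(BJ)/def2-SVP in the gas phase. The blind forecast of 14.0 kcal/mol for the barrier in electronic energy above the complex of the two partners at ωB97M-V/def2-TZVP//B3LYP-D3(BJ)/def2-SVP in the gas phase was 9.7 kcal/mol too low.

The kind of energy comes next. Zero-point energy is the energy of vibration that every molecule keeps even in its lowest vibrational state. With this term the step has a barrier that comes to 24.0 kcal/mol in electronic energy with zero-point energy above the complex of the two partners at ωB97M-V/def2-TZVP//B3LYP-D3(BJ)/def2-SVP in the gas phase. Going from electronic energy to electronic energy with zero-point energy at B3LYP-D3(BJ)/def2-SVP in the gas phase moves the barrier, counted from the complex of the two partners, by 0.3 kcal/mol: the two values count as about the same.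

Enthalpy yields a barrier that comes to 22.9 kcal/mol in enthalpy above the complex of the two partners at ωB97M-V/def2-TZVP//B3LYP-D3(BJ)/def2-SVP in the gas phase. Going from electronic energy to enthalpy at B3LYP-D3(BJ)/def2-SVP in the gas phase moves the barrier, counted from the complex of the two partners, by 0.8 kcal/mol: the two values count as about the same.

The step then shows a barrier that comes to 27.0 kcal/mol in free energy (harmonic, 1 atm) above the complex of the two partners at ωB97M-V/def2-TZVP//B3LYP-D3(BJ)/def2-SVP in the gas phase. Going from electronic energy to free energy (harmonic, 1 atm) at B3LYP-D3(BJ)/def2-SVP in the gas phase raises the barrier, counted from the complex of the two partners, by 3.3 kcal/mol.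

Treating the low modes differently gives a barrier that comes to 25.7 kcal/mol in free energy (low modes after Grimme, 1 atm) above the complex of the two partners at ωB97M-V/def2-TZVP//B3LYP-D3(BJ)/def2-SVP in the gas phase. Going from electronic energy to free energy (low modes after Grimme, 1 atm) at B3LYP-D3(BJ)/def2-SVP in the gas phase raises the barrier, counted from the complex of the two partners, by 2.0 kcal/mol.

The standard state is the last item of this kind, and here the step has a barrier that comes to 27.0 kcal/mol in free energy (harmonic, 1 M) above the complex of the two partners at ωB97M-V/def2-TZVP//B3LYP-D3(BJ)/def2-SVP in the gas phase and a barrier that comes to 25.7 kcal/mol in free energy (low modes after Grimme, 1 M) above the complex of the two partners at ωB97M-V/def2-TZVP//B3LYP-D3(BJ)/def2-SVP in the gas phase.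

The level of theory remains, with the geometries left as they are. Level after level on the same structures (the saddle point and the minima on both sides, from B3LYP-D3(BJ)/def2-SVP), the barrier in electronic energy above the complex of the two partners in the gas phase reads 21.2 kcal/mol at B3LYP-D3(BJ)/def2-SVP, 22.6 kcal/mol at B3LYP-D3(BJ)/def2-TZVP, 22.9 kcal/mol at M06-2X/6-31G(d), 24.9 kcal/mol at ωB97X-D/6-311+G(d,p) and 23.7 kcal/mol at ωB97M-V/def2-TZVP. Taken one by one, set against B3LYP-D3(BJ)/def2-SVP, B3LYP-D3(BJ)/def2-TZVP//B3LYP-D3(BJ)/def2-SVP raises the barrier, counted from the complex of the two partners, by 1.4 kcal/mol; both barriers are in electronic energy in the gas phase. In the same way, set against B3LYP-D3(BJ)/def2-SVP, M06-2X/6-31G(d)//B3LYP-D3(BJ)/def2-SVP raises the barrier, counted from the complex of the two partners, by 1.7 kcal/mol; both barriers are in electronic energy in the gas phase. Likewise, set against B3LYP-D3(BJ)/def2-SVP, ωB97X-D/6-311+G(d,p)//B3LYP-D3(BJ)/def2-SVP raises the barrier, counted from the complex of the two partners, by 3.7 kcal/mol; both barriers are in electronic energy in the gas phase.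

The path ends at the product. The step has a reaction energy that comes to -39.5 kcal/mol in electronic energy between the minima at the two ends of the path at B3LYP-D3(BJ)/def2-SVP in the gas phase. The step has a reaction energy that comes to -43.4 kcal/mol in electronic energy between the minima at the two ends of the path at ωB97M-V/def2-TZVP//B3LYP-D3(BJ)/def2-SVP in the gas phase. The blind forecast of -40.0 kcal/mol for the reaction energy in electronic energy between the minima at the two ends of the path at ωB97M-V/def2-TZVP//B3LYP-D3(BJ)/def2-SVP in the gas phase was 3.4 kcal/mol too high.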